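`CC(=O)O[C:8]([CH:5]=[CH2:7])=[CH2:4].C[N:1]=[O:3]`

Six atoms carry all the bonding changes of this step: N1, O3, C4, C8, C5 and C7, and at the saddle point they form a ring of six atoms in the endo arrangement. Four of them belong to the diene `C=CC(=C)OC(C)=O`, whose labelled form is `CC(=O)O[C:8]([CH:5]=[CH2:7])=[CH2:4]`: the chain runs from the methylene end C4 through C8, which bears the acetoxy group, to C5 and the other methylene end C7. The remaining two belong to `C[N:1]=[O:3]`, in which N1 carries a methyl group and is doubly bonded to O3. The product `CC(=O)O[C:8]1=[CH:5][CH2:7][N:1](C)[O:3][CH2:4]1` tells which ends meet. C7-N1 forms and C4-O3 forms. Within the carbon chain, C7-C5 drops to a single bond and C8-C4 drops to a single bond, while C5-C8 rises to a double bond. N1-O3 drops to a single bond and remains as a link of the product ring. The acetoxy group stays on C8 throughout and ends on the new double bond.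

The saddle point and the minima on both sides were optimised at B3LYP-D3(BJ)/def2-SVP in the gas phase; every other level enters as a single point on those geometries. How high is the barrier at the geometry's own level, and what does each further level make of it? One convention applies throughout: barriers are counted from the separated molecules; unless something else is named they are given in electronic energy, in the gas phase, at B3LYP-D3(BJ)/def2-SVP. For the approach of the two molecules the calculation finds a 2.3 kcal/mol barrier in electronic energy above the separated molecules at B3LYP-D3(BJ)/def2-SVP in the gas phase. The ring closure comes with a reaction energy of -36.7 kcal/mol in electronic energy between the separate, relaxed molecules of the two sides at B3LYP-D3(BJ)/def2-SVP in the gas phase.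

What do the single points at the two other levels give? The second level yields an 8.6 kcal/mol barrier in electronic energy above the separated molecules at B3LYP/6-31G(d)//B3LYP-D3(BJ)/def2-SVP in the gas phase, accompanied by a reaction energy of -31.3 kcal/mol in electronic energy between the separate, relaxed molecules of the two sides at B3LYP/6-31G(d)//B3LYP-D3(BJ)/def2-SVP in the gas phase. Set against the geometry's own level, in electronic energy in the gas phase, the change from B3LYP-D3(BJ)/def2-SVP to B3LYP/6-31G(d)//B3LYP-D3(BJ)/def2-SVP raises the barrier, counted from the separated molecules, by 6.4 kcal/mol. The third level returns a 7.6 kcal/mol barrier in electronic energy above the separated molecules at M06-2X/6-31G(d)//B3LYP-D3(BJ)/def2-SVP in the gas phase. Its value for the whole step is a reaction energy of -42.0 kcal/mol in electronic energy between the separate, relaxed molecules of the two sides at M06-2X/6-31G(d)//B3LYP-D3(BJ)/def2-SVP in the gas phase. As for its shift, in electronic energy in the gas phase, the change from B3LYP-D3(BJ)/def2-SVP to M06-2X/6-31G(d)//B3LYP-D3(BJ)/def2-SVP raises the barrier, counted from the separated molecules, by 5.3 kcal/mol.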